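`O=[S@:7]1[O:4][CH2:5][CH:3]=[CH:8][C@H:6]1c1ccc(Br)cc1`

C6-S7 and C5-O4 are the two bonds that have to break, and C6-C8, C3-C5, O4-S7 and C8-C3 are the four that have to change order, in this reaction: `O=[S@:7]1[O:4][CH2:5][CH:3]=[CH:8][C@H:6]1c1ccc(Br)cc1>>O=[S:7]=[O:4].Brc1ccc(/[CH:6]=[CH:8]/[CH:3]=[CH2:5])cc1`. As drawn, from left to right, this step is a retro-hetero-Diels-Alder loss of sulfur dioxide from a sultine to a diene.

The starting material is a six-membered ring made of S7, O4, C5, C3, C8 and C6. Sulfur sits in this ring as S7, joined to the ring oxygen O4 and to the carbon C6, and it carries a second oxygen outside the ring as a double-bonded oxygen. O4 links S7 to the methylene carbon C5, which bears two hydrogens. C5 is attached to C3, and C3 and C8 are the two carbons of the ring's one carbon-carbon double bond, each with a single hydrogen. C8 is joined to C6, which bears one hydrogen and a para-bromophenyl group. C6 and S7 are both stereocentres as drawn. The aryl group is the one substituent on the carbon part of the ring.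

C6-S7 and C5-O4 break, and the ring opens on both sides of the sulfur unit. O4-S7 rises to a double bond, so S7 now bears two double-bonded oxygens as free sulfur dioxide. The four carbons leave as an open chain: C6-C8 rises to a double bond, C3-C5 rises to a double bond, and C8-C3 drops to a single bond. C6 now bears its hydrogen and aryl group on a double bond drawn trans, and C5 is a terminal methylene.

On geometries from B3LYP-D3(BJ)/def2-SVP throughout: electronic energies in the gas phase, with barriers from the reactant at its lowest located minimum. At B3LYP/def2-SVP this step's barrier is 18.1 kcal/mol, at B3LYP-D3(BJ)/def2-SVP 18.4 kcal/mol: a move by +0.3 kcal/mol. Its class, 78 steps computed alike, has a median of -0.6 kcal/mol for that change, with eight of ten from -2.1 kcal/mol to +0.3 kcal/mol: this step lies at the upper edge of that span. A next step of this class computed alike: its barrier at B3LYP/def2-SVP plus the class's median, give or take 1.5 kcal/mol, is what to expect at B3LYP-D3(BJ)/def2-SVP: it held in eight of ten or more of these steps. Tried on this step: 17.5 kcal/mol expected, 18.4 kcal/mol found at B3LYP-D3(BJ)/def2-SVP: off by 0.9 kcal/mol, inside the allowance.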